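The bonds to be made and broken can all be read off the reaction as drawn: `CC(C)/[CH:7]=[CH:6]/COC/[CH:9]=[CH:8]/[CH:1]=[CH2:2]>>CC(C)[C@@H:7]1[CH2:2][CH:1]=[CH:8][C@H:9]2COC[C@H:6]21`. The step drawn here, read from left to right, is an intramolecular Diels-Alder reaction. C2-C7 forms and C9-C6 forms, and no bond breaks outright. C2-C1 drops to a single bond, C8-C9 drops to a single bond, and C7-C6 drops to a single bond, while C1-C8 rises to a double bond. The reactant is one open chain that holds both reacting parts. At one end lies the diene, the four carbons C2, C1, C8 and C9 in a row, with double bonds between C2 and C1 and between C8 and C9. C2 is a methylene end, C1 and C8 carry one hydrogen each, and C9 carries one hydrogen and the tether. That tether is three atoms long, a methylene, an oxygen and a methylene, and it runs from C9 to C6. C6 and C7 make up the remaining double bond. C6 carries one hydrogen and the tether, and C7 carries one hydrogen and an isopropyl group, the one branch in the molecule. The double bonds between C8 and C9 and between C7 and C6 are both drawn trans. The molecule has no formal charge, and the tether oxygen is its one atom other than carbon and hydrogen. The product has two new rings sharing the C9-C6 bond: an all-carbon six-membered ring through C2, C1, C8, C9, C6 and C7, and a five-membered ring holding the oxygen. C1-C8 is the one double bond left, C2 is a ring methylene, and C7, C9 and C6 are stereocentres with one hydrogen each, C7 still bearing the isopropyl group. Electronic energies in the gas phase, barriers from the reactant at its lowest located minimum; both levels on geometries from B3LYP-D3(BJ)/def2-SVP. From M06-2X/def2-TZVP to ωB97M-V/def2-TZVP this step's barrier goes from 28.4 kcal/mol to 28.7 kcal/mol: by +0.3 kcal/mol. Of its class 329 steps are computed alike: for them that move has a median of +0.2 kcal/mol, and eight of ten lie between -0.2 kcal/mol and +0.7 kcal/mol: this step lies inside that span. A small median move, +0.2 kcal/mol: on a next step of this class computed alike allow for 0.5 kcal/mol around the barrier at M06-2X/def2-TZVP with the median added: so near the sum came to the barrier at ωB97M-V/def2-TZVP in eight of ten or more of these steps. On this step itself 28.4 kcal/mol with the median added gives 28.6 kcal/mol, 0.1 kcal/mol from the 28.7 kcal/mol at ωB97M-V/def2-TZVP: within that allowance.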